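Begin with what the forecaster had in front of it: the drawn structures and the bonds that change. It could see no number of the calculation, so it had no energy, no length and no bond order to lean on. Put yourself in its place and look at the reaction as drawn: `C[C@@H:9]1[CH:7]=[C:3](c2ccoc2)[CH2:1][C:2]1=[O:6]>>C/[CH:9]=[CH:7]\[C:3](c1ccoc1)=[CH2:1].[C-:2]#[O+:6]`. The step drawn here, read from left to right, is a cheletropic loss of carbon monoxide from a cyclic ketone to a diene.

What do you see on the left? You see a five-membered ring. C2 carries O6 as a carbonyl and is bonded to C1 and C9. C1 is a methylene, while C9 carries a methyl group and a hydrogen. C7 and C3 share the ring's double bond, and C3 bears a furyl group. Which bonds have to go? C9-C2 and C1-C2 break, and C2 leaves with O6 as carbon monoxide. On the right stands an open chain of four carbons: C9, C7, C3 and C1. C9-C7 rises to a double bond, C3-C1 rises to a double bond, C7-C3 drops to a single bond, and C2-O6 rises to a triple bond.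

What would you make of the two breaking bonds? The forecaster argued that loosening C9-C2 would leave a secondary centre stabilised by its alkyl group. It mistakenly held that a centre at C1 would draw stabilisation only from the furyl group through C3, when in fact both centres are allylic, and one at C1 delocalises onto C7, not into the furyl group. The forecaster therefore expected C9-C2 to be the longer of the two, with both stretched well beyond an ordinary single bond.

And how high would the climb be? The forecaster reasoned that parent rings of this type need strong heating, which would imply a high barrier. It reasoned that the methyl and furyl groups would stabilise the forming diene and lower that barrier. For the look of the transition state, the forecaster pictured the bonds as partly broken and the diene as partly formed. It also assumed that carbon monoxide would be not yet free. It concluded that the transition state would be central.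

Now turn to the calculation. How long do those two bonds get? Start on the methyl side. The optimised structures give a C9-C2 distance of 1.54 Å at the reactant end of the path and then a C9-C2 distance of 2.15 Å at the transition state. The forecast of 2.25 Å for C9-C2 came out 0.10 Å too long, which counts as a hit. At the methylene end the same path runs from a C1-C2 distance of 1.53 Å at the reactant end of the path to a C1-C2 distance of 2.16 Å at the transition state. The forecast of 2.05 Å for C1-C2 came out 0.11 Å too short, which counts as a hit. C9-C2 at the transition state, 2.15 Å, and C1-C2, 2.16 Å, are about the same. The structure carrying those distances has a single imaginary frequency of 469i cm-1. Of the stretching of the two breaking bonds in the imaginary mode, C9-C2 makes up 51%.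

How high is the climb? Energies are given in free energy (harmonic, 1 M) at ωB97M-V/def2-TZVP//B3LYP-D3(BJ)/def2-SVP in the gas phase, unless something else is named, and a barrier is counted from the reactant at its lowest located minimum. Keeping the structures of the saddle point and of the minima on both sides as B3LYP-D3(BJ)/def2-SVP gave them, the barrier in free energy (harmonic, 1 M) above the reactant at its lowest located minimum in the gas phase is 55.0 kcal/mol at B3LYP-D3(BJ)/def2-SVP, 53.0 kcal/mol at B3LYP-D3(BJ)/6-31G(d), 58.9 kcal/mol at PBE0-D3(BJ)/def2-TZVP, 60.2 kcal/mol at ωB97X-D/def2-TZVP and 57.9 kcal/mol at ωB97M-V/def2-TZVP. The blind forecast of 46.0 kcal/mol for the barrier in free energy (harmonic, 1 M) above the reactant at its lowest located minimum at ωB97M-V/def2-TZVP//B3LYP-D3(BJ)/def2-SVP in the gas phase came out 11.9 kcal/mol too low.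

And what separates the two sides of the equation? The step comes with a reaction energy of 14.4 kcal/mol in free energy (harmonic, 1 M) between the separate, relaxed molecules of the two sides at ωB97M-V/def2-TZVP//B3LYP-D3(BJ)/def2-SVP in the gas phase. What does a surrounding continuum do to the climb? Going from the gas phase to the SMD (solvation model based on density) continuum model of toluene at B3LYP-D3(BJ)/def2-SVP, in electronic energy, raises the barrier, counted from the reactant at its lowest located minimum, by 2.6 kcal/mol. Going from the gas phase to the SMD (solvation model based on density) continuum model of acetonitrile at B3LYP-D3(BJ)/def2-SVP, in electronic energy, raises the barrier, counted from the reactant at its lowest located minimum, by 3.5 kcal/mol.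

That leaves the look of the transition state. How far have the bonds come? By bond order is meant the Wiberg bond order in the IAO basis, by charge the IAO charge, at B3LYP-D3(BJ)/def2-SVP. The two breaking bonds show a C9-C2 bond order of 0.37 at the transition state and a C1-C2 bond order of 0.39. The forming diene carries a C9-C7 bond order of 1.41 and a C3-C1 bond order of 1.38, with a C7-C3 bond order of 1.36 between them. The departing carbonyl has a C2-O6 bond order of 2.26. On the carbon that leaves, the calculation goes from a charge of 0.39 e on C2 at the reactant end of the path to a charge of 0.19 e on C2 at the transition state. Along the path the bonds change in one stage, and along the path C9-C2 and C1-C2 change together. C9-C2 and C1-C2 are about equally far along at the transition state. On average the two breaking bonds stand at 61% of their change in bond order at the transition state. The blind forecast that the transition state would be central does not hold: this is a late transition state.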